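`C/C(OC(C)C)=[C:2]1\[CH2:6][C:7](=O)[O:4]1`

The bonds at stake are C6-C7 and O4-C2 in `C/C(OC(C)C)=[C:2]1\[CH2:6][C:7](=O)[O:4]1>>CC(OC(C)C)=[C:2]=[CH2:6].O=[C:7]=[O:4]`. The step drawn here, read from left to right, is a loss of carbon dioxide from a 4-alkylidene beta-lactone to an allene. The reactant is built on a four-membered ring of C2, C6, C7 and O4. C2 carries an exocyclic double bond to an unlabelled carbon, which bears a methyl group and an isopropoxy group. C6 is a methylene carbon with two hydrogens, standing between C2 and C7. C7 is the carbonyl carbon of the lactone, with its exocyclic oxygen, and O4 is the ring oxygen that links C7 to C2. C6-C7 and O4-C2 are opposite edges of the ring, and when both break, the ring divides into two fragments: C2 with C6, and C7 with O4. C6-C2 rises to a double bond, and C2 becomes the inner carbon of the allene, double-bonded to both neighbours, with C6 as its methylene end. C7-O4 rises to a double bond, and C7, now bearing two double bonds to oxygen, is the carbon of the departing carbon dioxide. In the steps of this class one molecule passes through the saddle point; either barrier is a height above the reactant at its lowest located minimum; energies, harmonic frequencies and geometries are from B3LYP-D3(BJ)/def2-SVP, gas phase. At absolute zero the vibrations still hold energy, the zero-point energy; its change up to the saddle point corrects the electronic barrier. This step's barrier is 47.0 kcal/mol in electronic energy and 44.2 kcal/mol with zero-point energy: a correction of -2.8 kcal/mol. Counted over 62 of the class's steps, the correction has a median of -3.0 kcal/mol; the middle four fifths reach from -3.3 kcal/mol to -2.7 kcal/mol; the step told here lies inside that range. With 3.0 kcal/mol taken off, the electronic barrier met the barrier with zero-point energy within 0.3 kcal/mol in at least four of five counted steps; the same serves for a further step of the class. Here: 47.0 kcal/mol less 3.0 kcal/mol leaves 44.0 kcal/mol, against 44.2 kcal/mol computed: 0.2 kcal/mol apart, inside the margin.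

How often such an estimate holds was counted on some computed cases of the class; for further cases it may hold less often.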